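Could you walk me through this reaction: `C/[N+:3]([CH2-:6])=[CH:2]/[C:9](C)=O.C/[CH:4]=[CH:1]/C>>C[N:3]1[CH2:6][C@@H:1](C)[C@H:4](C)[C@H:2]1[C:9](C)=O`?

Gladly, and we begin with the drawing itself. Look at N3: it carries a methyl group and a formal positive charge, it is bonded to C6, a methylene end with a formal negative charge, and it is doubly bonded to C2. C2 holds one hydrogen and an acetyl group, whose carbonyl carbon is C9. The other molecule is a chain of four carbons: C4 and C1 are joined by a double bond, and each of them bears one methyl group and one hydrogen. Keep these labels in view: the numbers further on speak of them.

The step drawn here, read from left to right, is a 1,3-dipolar cycloaddition of an azomethine ylide to an alkene.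

Now compare the two sides of the arrow. C2 and C6 both stand on N3, and C4 and C1 are neighbours, so the two ends of one molecule meet the two ends of the other. Two bonds form, C2-C4 and C6-C1, and C4-C1 and C2-N3 each drop to a single bond. In the product C2 is bonded to N3, C4 and C9, and C6 to N3 and C1. The methyl group stays on N3, the acetyl group stays on C2, and C1 and C4 keep their methyl groups. Every atom on the left of the arrow stands on the right as well, and the product is drawn with no formal charges. It is a five-membered ring containing one nitrogen.

Those are the facts that a drawing gives; what it leaves open is the height and the place of the climb. Two conventions come in here. Unless something else is named, an energy here is an electronic energy at B3LYP-D3(BJ)/def2-SVP in the gas phase and a barrier is counted from the complex of the two partners. By bond order is meant the Wiberg bond order in the IAO basis. Along the path the bonds change in one stage.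

Now look at the atom pairs C2, C4 and C6, C1. 4% of the way along the stretch of the path in which the bonds change, the electronic energy at B3LYP-D3(BJ)/def2-SVP in the gas phase lies 4.7 kcal/mol above the complex of the two partners; C2-C4 measures 2.83 Å (bond order 0.05), C6-C1 measures 2.67 Å (0.08).

Where does the transition state lie? The transition state comes at 37% of the stretch of the path in which the bonds change. How high does it stand? The calculation finds a 10.5 kcal/mol barrier at B3LYP-D3(BJ)/def2-SVP in the gas phase, in electronic energy, above the complex of the two partners. Beside it stands a 13.2 kcal/mol barrier at ωB97M-V/def2-TZVP//B3LYP-D3(BJ)/def2-SVP in the gas phase, in electronic energy, above the complex of the two partners. How far have the two forming bonds come there? The two forming bonds have made 31% of their change in bond order at the transition state, on average: by that measure (under 40% early, over 60% late) it is early; where it lies on the way, in per cent of the stretch, is another measure.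

Look again at C2-C4 and C6-C1. 50% of the way along the stretch of the path in which the bonds change, the electronic energy at B3LYP-D3(BJ)/def2-SVP in the gas phase lies 8.3 kcal/mol above the complex of the two partners; C2-C4 measures 2.39 Å (bond order 0.37), C6-C1 measures 2.01 Å (0.60).

At 50% of that stretch the path is not yet at its end: the energy there lies 45.9 kcal/mol above the minimum at the product end of the path. The step has a reaction energy of -37.6 kcal/mol at B3LYP-D3(BJ)/def2-SVP in the gas phase, in electronic energy, between the minima at the two ends of the path. This step's reaction energy is better taken from ωB97M-V/def2-TZVP, which on the same geometries gives -45.8 kcal/mol.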